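`[CH2:4]=[N+:2]=[N-:3].c1cncc(C[C:8]#[CH:9])c1>>c1cncc(C[C:8]2=[CH:9][N:3]=[N:2][CH2:4]2)c1`

`C[CH:4]=[N+:2]=[N-:3].c1cncc(C[C:8]#[CH:9])c1>>C[C@@H:4]1[N:2]=[N:3][CH:9]=[C:8]1Cc1cccnc1`

The two reactions shown share their class: either one, taken from left to right as drawn, is a 1,3-dipolar cycloaddition of a diazo compound to an alkyne.

The hydrogen member and the methyl member share their alkyne: a terminal triple bond C8-C9, with C8 tied through a methylene link to a pyridine ring. On the left-hand side of each reaction this alkyne stands beside a separate diazo compound, in which C4 is double-bonded to N2 and N2 to N3, with a formal positive charge on N2 and a formal negative charge on N3. On the right-hand side of each stands one molecule, which contains a ring of five atoms running C4, N2, N3, C9, C8. Two bonds form, in both reactions alike: C4-C8 and N3-C9. C4-N2 drops to a single bond, C8-C9 drops to a double bond, and the formal charges on N2 and N3 are gone. No bond between two atoms disappears outright. The one group that is changed sits on C4, an atom whose bonds change: the hydrogen member has a hydrogen at this position, the methyl member a methyl group. C4 carries that group on both sides, in the diazo compound on the left and as a ring atom bonded to N2 and C8 on the right.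

Neither the level nor the medium changes: each number is a reaction energy at B3LYP-D3(BJ)/def2-SVP in the gas phase; one definition serves both members: right-hand side less left-hand side, taken between the separate, relaxed molecules of the two sides; two reaction energies within 1.0 kcal/mol of each other are too close to call; otherwise the more negative one is named as the lower; the same structures, optimised at B3LYP-D3(BJ)/def2-SVP, are used for both kinds of energy, and the harmonic frequencies come from that level; the conditions behind a free energy are an ideal gas at 1 atm for each molecule, and 298.15 K; a product that is one molecule has less free motion than the two reactants had, and only the free energy counts that loss of entropy.

In electronic energy, -55.7 kcal/mol is computed as the reaction energy of the hydrogen member, -57.2 kcal/mol as that of the methyl member: the methyl member is lower in reaction energy by 1.5 kcal/mol.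

The reaction energies in free energy are -37.9 kcal/mol (the hydrogen member) and -37.8 kcal/mol (the methyl member); the two differ by 0.1 kcal/mol: too close to call.

The difference, the methyl member's reaction energy less the hydrogen member's, is what a formal exchange would cost or give: the methyl member's reaction forwards together with the hydrogen member's backwards.

From electronic energy to free energy, +17.8 kcal/mol is the shift of the hydrogen member's reaction energy and +19.4 kcal/mol that of the methyl member's; that takes the difference from -1.5 kcal/mol to +0.1 kcal/mol: a change of 1.6 kcal/mol.

For 329 pairs from 315 reactions of the class, by size, reaction energies shift by 17.5 kcal/mol in the median and differences change by 0.5 kcal/mol; eight in ten differences change by no more than 1.3 kcal/mol; a lower member is named in electronic energy in 261 pairs; in free energy that member stays lower in 231, gives way in none, and the call is too close in 30; this pair is part of that count.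

If the pair is a new one of this class, estimate the difference in free energy by the one in electronic energy; eight times out of ten the two lie within 1.3 kcal/mol; of the 261 ranked pairs the ranking survives in 231; single reaction energies are shifted at least twice as much, 17.5 kcal/mol against 0.5 kcal/mol in the median; whether the harmonic treatment is right in itself, these counts do not say.

For this pair the rule is off by 1.6 kcal/mol, a miss outside the 1.3 kcal/mol that covers eight pairs in ten; the methyl member lies lower in electronic energy, while in free energy no lower member can be named.

How often such an estimate holds was counted on some computed cases of the class; for further cases it may hold less often.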